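Two bonds have to be made in `CC[C:1](C(=O)OC)=[N+:5]=[N-:9].FC(F)(F)[C:8]#[CH:4]>>CC[C@:1]1(C(=O)OC)[N:5]=[N:9][CH:4]=[C:8]1C(F)(F)F`: C1-C8 and N9-C4. As drawn, from left to right, this step is a 1,3-dipolar cycloaddition of a diazo compound to an alkyne.

The diazo compound `CC[C:1](=[N+:5]=[N-:9])C(=O)OC` has a chain of three atoms, C1, N5 and N9. C1 carries an ethyl group and a methyl ester group, whose carbonyl carbon is bonded directly to C1, and C1 is doubly bonded to N5. N5 bears a formal positive charge and the terminal N9 a formal negative charge. The alkyne `[CH:4]#[C:8]C(F)(F)F` has three carbons: C4 is the terminal carbon and bears the one hydrogen, C8 bears the trifluoromethyl group, and a triple bond joins C8 to C4. The new bond C1-C8 links the substituted end of the diazo chain to the carbon with the trifluoromethyl group, and the new bond N9-C4 links the terminal nitrogen to the carbon with the hydrogen. The product `CC[C@:1]1(C(=O)OC)[N:5]=[N:9][CH:4]=[C:8]1C(F)(F)F` contains a five-membered ring with the sequence C1, N5, N9, C4, C8. No pair of atoms bonded on the reactant side comes apart. C1-N5 drops to a single bond, and C8-C4 is drawn as a double bond in the ring. N5 and N9 are joined by a double bond, with no formal charge on either atom. C1 is the one ring atom without a double bond, and its four different substituents (ethyl group, ester group, N5 and C8) make it a stereocentre, drawn with a single configuration.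

By reaction energy is meant the difference between the separate, relaxed molecules of the two sides; the comparison is of electronic energies in the gas phase; one set of geometries, optimised at B3LYP-D3(BJ)/def2-SVP, serves both levels. From B3LYP/def2-SVP to B3LYP-D3(BJ)/def2-SVP this step's reaction energy goes from -43.2 kcal/mol to -51.6 kcal/mol, a shift of -8.4 kcal/mol. In this class, with 479 steps counted, the same change of level shifts the reaction energy by -7.3 kcal/mol in the median, by -9.5 kcal/mol to -5.5 kcal/mol in eight of ten; this step, one of those counted, lies inside that span. Given a further step of the class, take 7.3 kcal/mol off the value at B3LYP/def2-SVP, and the result estimates that step's reaction energy at B3LYP-D3(BJ)/def2-SVP, with a margin of 2.2 kcal/mol (how far that span reaches from its median); it is the shift's spread that the margin measures: how near either level comes to the true value is another matter. Worked on this step, -43.2 kcal/mol less 7.3 kcal/mol makes -50.5 kcal/mol; the value computed at B3LYP-D3(BJ)/def2-SVP is -51.6 kcal/mol; the two values lie 1.1 kcal/mol apart, inside the margin.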